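Notes for later, imine cycloaddition pair. Start from the drawing: `C/[CH:1]=[CH:6]/[CH:3]=[CH2:4].C/[N:8]=[CH:9]/C1CC1>>C[C@H:1]1[CH:6]=[CH:3][CH2:4][N:8](C)[C@H:9]1C1CC1`. The diene `[CH2:4]=[CH:3]/[CH:6]=[CH:1]/C` has a methyl group on C1 and a plain methylene end at C4. The imine `C/[N:8]=[CH:9]/C1CC1` has a methyl group on N8 and a cyclopropyl group on C9. The partner in the other member is `C/[N:8]=[CH:9]/C1OCCO1`, with a 1,3-dioxolan-2-yl group on C9 and the same diene. The one change sits directly on C9, an atom that takes on a new bond. Two bonds form, C1-C9 and C4-N8, and the product ring has six atoms: C1, C6, C3, C4, N8 and C9. C6-C3 rises to a double bond. C1-C6 drops to a single bond, and so do C3-C4 and C9-N8.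

From the structures the forecaster reasoned that the two oxygens would pull electron density through the carbon on C9 and lower the empty orbital of the imine. The cyclopropyl group was expected to donate from its bent ring bonds and raise that orbital. The forecaster concluded that the 1,3-dioxolan-2-yl member would have the lower barrier. It also put a figure on the gap between the two barriers, judging that the pull would have to pass through one saturated carbon.

Unless the sentence names something else, read every energy as electronic energy at ωB97M-V/def2-TZVP on geometries from B3LYP-D3(BJ)/def2-SVP in the gas phase and every barrier as measured from the separated molecules. The blind forecast that the 1,3-dioxolan-2-yl member would have the lower barrier holds: the barrier in electronic energy above the separated molecules at ωB97M-V/def2-TZVP//B3LYP-D3(BJ)/def2-SVP in the gas phase for the cyclopropyl member, 28.1 kcal/mol, is higher than that for the 1,3-dioxolan-2-yl member, 26.4 kcal/mol. On the size of the gap, the blind forecast of 2.0 kcal/mol for the gap by which the 1,3-dioxolan-2-yl member would lie below the other, both barriers taken in electronic energy above the separated molecules at ωB97M-V/def2-TZVP//B3LYP-D3(BJ)/def2-SVP in the gas phase, came out 0.3 kcal/mol too large, which counts as a hit. Stated from the cyclopropyl side, the barrier in electronic energy above the separated molecules at ωB97M-V/def2-TZVP//B3LYP-D3(BJ)/def2-SVP in the gas phase of the cyclopropyl member lies 1.7 kcal/mol above that of the 1,3-dioxolan-2-yl member. A second pair of barriers comes with the geometries: the barrier in electronic energy above the separated molecules at B3LYP-D3(BJ)/def2-SVP in the gas phase for the 1,3-dioxolan-2-yl member, 18.9 kcal/mol, is lower than that for the cyclopropyl member, 22.3 kcal/mol.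

Now the saddle points themselves. The bond orders are of Wiberg's kind, in the IAO basis and the charges are IAO charges, at B3LYP-D3(BJ)/def2-SVP. The group stands on C9. The bond to ask about next is C1-C9. C1-C9 at the transition state of the cyclopropyl member, 2.19 Å, is longer than that bond at the transition state of the 1,3-dioxolan-2-yl member, 2.15 Å. Then C4-N8, the other new bond, joining the methylene end of the diene to N8. C4-N8 at the transition state of the cyclopropyl member, 2.04 Å, is shorter than that bond at the transition state of the 1,3-dioxolan-2-yl member, 2.11 Å. Within each member, how do the two compare? At the transition state of the cyclopropyl member, C4-N8 and C1-C9 are about equally far along, and C1-C9 and C4-N8 are about equally far along at the transition state of the 1,3-dioxolan-2-yl member. Along the path as a whole, the transition state is central in both members.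

Back on C9, the atom with the changed group, the charge on C9 at the transition state of the 1,3-dioxolan-2-yl member, -0.02 e, is more negative than that at the transition state of the cyclopropyl member, 0.02 e. Around the rest of the reacting atoms, the two members are about the same in the charge on C1, the charge on C4 and the charge on N8, all at the transition state.

The step ends at `C[C@H]1C=CCN(C)[C@H]1C1CC1` for the cyclopropyl member and at `C[C@H]1C=CCN(C)[C@H]1C1OCCO1` for the 1,3-dioxolan-2-yl member. For the energy of that step, the reaction energy in electronic energy between the separate, relaxed molecules of the two sides at ωB97M-V/def2-TZVP//B3LYP-D3(BJ)/def2-SVP in the gas phase for the 1,3-dioxolan-2-yl member, -32.9 kcal/mol, is lower than that for the cyclopropyl member, -30.5 kcal/mol.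

Which distance at the transition state goes with the barrier in this pair?

In this pair the lower barrier in electronic energy above the separated molecules at ωB97M-V/def2-TZVP//B3LYP-D3(BJ)/def2-SVP in the gas phase goes with the longer C4-N8 distance at the transition state.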